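The structures come first: `CO[C:2]([CH:4]=[CH2:1])=[CH2:8].COC(=O)[C:3]#[C:5]C(F)(F)F>>COC(=O)[C:3]1=[C:5](C(F)(F)F)[CH2:8][C:2](OC)=[CH:4][CH2:1]1`. C2 carries the methoxy group and is bonded directly to the methylene end C8. The other methylene end, C1, is joined to C2 through C4. On the alkyne, C3 bears the ester group and C5 bears the trifluoromethyl group. Two bonds form, C1-C3 and C8-C5, and at the transition state the reacting atoms make a ring of six atoms. In the drawn product, C1-C4 and C2-C8 are each reduced to a single bond, C4-C2 rises to a double bond, and the triple bond C3-C5 ends as a double bond of the ring.

As drawn, from left to right, this step is a Diels-Alder reaction with an alkyne as the dienophile. Turning an acyl group about its bond to the alkyne carbon can give more than one saddle point, and only one of them is given here, so its barrier is not shown to be the lowest; in a check of twelve reactions of ester and ketone alkynes (b3lyp-d3bj with def2-svp, three starts each, one group turned) two or three were found, the next about as high as the lowest on ten.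

From the structures one would expect an electron-poor alkyne, with the ester and trifluoromethyl groups both acting as acceptors. One would expect the methoxy group on C2 to act as a donor on the diene. The forecaster reasoned that the linear alkyne carbons must bend, and that this should make an alkyne somewhat less reactive than an alkene. It argued that the two acceptors and the methoxy donor should push the barrier down. The forecaster reasoned that two pi bonds would be converted into two sigma bonds. It reasoned that an alkyne should release more energy than an alkene because its linear geometry would be relieved (a mistaken premise, since a linear alkyne has no strain to relieve) and a conjugated arrangement would persist in the product (true only of conjugation with the substituents, since the ring double bonds are not conjugated with each other). The electronic reaction energy was expected to be negative.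

How high is the saddle point? From here on, unless the sentence names something else, read every energy as electronic energy at ωB97M-V/def2-TZVP on geometries from B3LYP-D3(BJ)/def2-SVP in the gas phase and every barrier as measured from the separated molecules. The calculation places the step at a barrier of 13.3 kcal/mol at ωB97M-V/def2-TZVP//B3LYP-D3(BJ)/def2-SVP in the gas phase, in electronic energy, above the separated molecules. On the height of this saddle point, the blind forecast of 15.0 kcal/mol for the barrier in electronic energy above the separated molecules at ωB97M-V/def2-TZVP//B3LYP-D3(BJ)/def2-SVP in the gas phase proved 1.7 kcal/mol too high, which counts as a hit.

The next kind of energy includes the zero-point term, and the step then stands at a barrier of 14.3 kcal/mol at ωB97M-V/def2-TZVP//B3LYP-D3(BJ)/def2-SVP in the gas phase, in electronic energy with zero-point energy, above the separated molecules. Going from electronic energy to electronic energy with zero-point energy at B3LYP-D3(BJ)/def2-SVP in the gas phase moves the barrier, counted from the separated molecules, by 1.0 kcal/mol: the two values count as about the same.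

The enthalpy of activation is the enthalpy difference between the saddle point and the separated molecules, with the thermal energy of the molecules and the pressure-volume term included. For this step it comes out as a barrier of 13.9 kcal/mol at ωB97M-V/def2-TZVP//B3LYP-D3(BJ)/def2-SVP in the gas phase, in enthalpy, above the separated molecules. Going from electronic energy to enthalpy at B3LYP-D3(BJ)/def2-SVP in the gas phase moves the barrier, counted from the separated molecules, by 0.6 kcal/mol: the two values count as about the same.

Free energy is the next kind, and here the step has a barrier of 29.1 kcal/mol at ωB97M-V/def2-TZVP//B3LYP-D3(BJ)/def2-SVP in the gas phase, in free energy (harmonic, 1 atm), above the separated molecules. Going from electronic energy to free energy (harmonic, 1 atm) at B3LYP-D3(BJ)/def2-SVP in the gas phase raises the barrier, counted from the separated molecules, by 15.8 kcal/mol. The treatment of the low modes comes next, and it gives a barrier of 29.2 kcal/mol at ωB97M-V/def2-TZVP//B3LYP-D3(BJ)/def2-SVP in the gas phase, in free energy (low modes after Grimme, 1 atm), above the separated molecules. Going from electronic energy to free energy (low modes after Grimme, 1 atm) at B3LYP-D3(BJ)/def2-SVP in the gas phase raises the barrier, counted from the separated molecules, by 15.9 kcal/mol.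

The standard state is the last thing varied. The harmonic treatment then gives a barrier of 27.2 kcal/mol at ωB97M-V/def2-TZVP//B3LYP-D3(BJ)/def2-SVP in the gas phase, in free energy (harmonic, 1 M), above the separated molecules. Going from electronic energy to free energy (harmonic, 1 M) at B3LYP-D3(BJ)/def2-SVP in the gas phase raises the barrier, counted from the separated molecules, by 13.9 kcal/mol. With the low modes treated as well, the calculation arrives at a barrier of 27.3 kcal/mol at ωB97M-V/def2-TZVP//B3LYP-D3(BJ)/def2-SVP in the gas phase, in free energy (low modes after Grimme, 1 M), above the separated molecules. Going from electronic energy to free energy (low modes after Grimme, 1 M) at B3LYP-D3(BJ)/def2-SVP in the gas phase raises the barrier, counted from the separated molecules, by 14.0 kcal/mol.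

Where does the step lead? It ends in a -64.9 kcal/mol reaction energy at ωB97M-V/def2-TZVP//B3LYP-D3(BJ)/def2-SVP in the gas phase, in electronic energy, between the minima at the two ends of the path. The geometry method yields a -64.6 kcal/mol reaction energy at B3LYP-D3(BJ)/def2-SVP in the gas phase, in electronic energy, between the minima at the two ends of the path. The step also carries a -73.0 kcal/mol reaction energy at ωB97M-V/def2-TZVP//B3LYP-D3(BJ)/def2-SVP in the gas phase, in electronic energy, between the separate, relaxed molecules of the two sides. The blind forecast of -52.0 kcal/mol for the reaction energy in electronic energy between the separate, relaxed molecules of the two sides at ωB97M-V/def2-TZVP//B3LYP-D3(BJ)/def2-SVP in the gas phase proved 21.0 kcal/mol too high.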